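One reactant, two ways to reshuffle it. The reactant is `C[O:9][C@@H:1](C)[N:5]([CH3:7])[NH2:6]`, and in both channels the methoxy oxygen O9 leaves the carbon C1 and is found on the nitrogen N5 in the product. The difference lies in what comes over from N5 to C1 in exchange. With the labels in place, channel 1 reads `C[O:9][C@@H:1](C)[N:5](C)[NH2:6]>>C[O:9][N:5](C)[C@@H:1](C)[NH2:6]`. Here C1-O9 breaks and N5-N6 breaks, while C1-N6 forms and N5-O9 forms: the amino group and the methoxy group swap places. Channel 2 reads `C[O:9][C@@H:1](C)[N:5](N)[CH3:7]>>C[O:9][N:5](N)[CH:1](C)[CH3:7]`. Here C1-O9 breaks and C7-N5 breaks, while C1-C7 forms and N5-O9 forms: the methyl group on nitrogen swaps with the methoxy group, and the amino group stays on N5. In each channel the reacting atoms form a ring of four atoms at the transition state.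

That leaves some plain questions. How far apart are the swapping atoms at each saddle point? Which of the four bonds has changed by what share? How high is each barrier?

Take channel 1. Its optimised saddle point has 1.65 Å for C1-N6 and 2.28 Å for N5-O9 and 2.18 Å for C1-O9 and 1.70 Å for N5-N6 at the transition state of channel 1. To judge the bonds by something other than length, a bond order is needed: the bond orders are of Wiberg's kind, in the IAO basis, at B3LYP-D3(BJ)/def2-SVP on the data set's geometries. On the two bonds that break: C1-O9 has made 83% of its change in bond order at the transition state of channel 1, and N5-N6 has made 33% of its change in bond order. On the two that form: C1-N6 has made 65% of its change in bond order, and N5-O9 has made 16% of its change in bond order. For the two bonds to the amino nitrogen, at the transition state of channel 1, N5-N6 is less advanced than C1-N6. For the two bonds to the methoxy oxygen, at the transition state of channel 1, N5-O9 is less advanced than C1-O9.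

Now channel 2. Its saddle point shows 2.03 Å for C1-C7 and 2.38 Å for N5-O9 and 2.19 Å for C7-N5 and 2.03 Å for C1-O9 at the transition state of channel 2. The two breaking bonds come out like this: C7-N5 has made 73% of its change in bond order, and C1-O9 has made 71% of its change in bond order. The two forming bonds: C1-C7 has made 40% of its change in bond order, and N5-O9 has made 12% of its change in bond order. For the methyl carbon, at the transition state of channel 2, C1-C7 is less advanced than C7-N5. For the oxygen, C1-O9 is further along than N5-O9 at the transition state of channel 2. As to where the saddle points sit between the two sides, the transition state is central in both channels.

Next the energies, and a word on how they are counted: barriers are counted from the reactant as the data set optimised it on its own; unless something else is named they are given in electronic energy, in the gas phase, at B3LYP-D3/TZVP. The energies are the RGD1 data set's own, at B3LYP-D3/TZVP; the set assigned each saddle point to its reaction with a trained classifier and reports no path followed from any of them at a DFT level; bond orders and charges are ours, at B3LYP-D3(BJ)/def2-SVP on the data set's geometries. The calculation finds that from channel 1 to channel 2 the barrier in electronic energy at B3LYP-D3/TZVP in the gas phase (above the reactant as the data set optimised it on its own) goes up by 7.5 kcal/mol, from 84.3 kcal/mol to 91.8 kcal/mol. No winner is named among these channels: the data set holds further channels from this reactant that are not told here. For the two product sides, the reaction energy in electronic energy at B3LYP-D3/TZVP in the gas phase (between the molecules of the two sides, each as the data set optimised it on its own) on channel 1, 8.4 kcal/mol, is lower than that on channel 2, 19.8 kcal/mol.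

What sets the two saddle points apart? The one forming bond that both channels share is N5-O9. In its share of change, the share of its change in bond order that N5-O9 has made at the transition state of channel 1, 16%, and that at the transition state of channel 2, 12%, are about the same. In its length, N5-O9 at the transition state of channel 1, 2.28 Å, is shorter than that bond at the transition state of channel 2, 2.38 Å. Does the N5-O9 distance at the transition state go along with the barrier here? In this pair the lower barrier in electronic energy at B3LYP-D3/TZVP in the gas phase goes with the shorter N5-O9 distance at the transition state.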